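Which bonds have to be made and broken in `CC(C)(C)[C:9]1=[C:2](C(F)F)[C:10](=[O:3])[C:8](=[O:7])[O:6]1>>CC(C)(C)[C:9]([C:2](C(F)F)=[C:10]=[O:3])=[O:6].[C-:8]#[O+:7]`?

The step drawn here, read from left to right, is a loss of carbon monoxide from a furan-2,3-dione to an alpha-oxoketene.

Two bonds break, O6-C8 and C8-C10, and no new bond joins atoms that were apart. The reactant `CC(C)(C)[C:9]1=[C:2](C(F)F)[C:10](=[O:3])[C:8](=[O:7])[O:6]1` is a five-membered ring of O6, C8, C10, C2 and C9. C8 is a carbonyl carbon bearing O7 and bonded to the ring oxygen O6. Its ring neighbour C10 is a ketone carbon bearing O3. C9 and C2 share the ring's carbon-carbon double bond; C9 carries the tert-butyl group and C2 the difluoromethyl group. C8 and O7 leave as `[C-:8]#[O+:7]`, with a negative formal charge on C8 and a positive one on O7, and C8-O7 rises to a triple bond. The other product, `CC(C)(C)[C:9](=[O:6])[C:2](=[C:10]=[O:3])C(F)F`, is an open chain. O6-C9 rises to a double bond, giving a ketone at C9 next to the tert-butyl group. C2-C9 drops to a single bond. C10-C2 rises to a double bond, and C2, C10 and O3 make up the ketene unit, with the difluoromethyl group on C2.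

A solvent model enters by single points alone, on the geometries optimised in the gas phase; every barrier here is an electronic energy at B3LYP-D3(BJ)/def2-SVP; barriers are heights above the reactant at its lowest located minimum. For this step a barrier of 34.4 kcal/mol in the gas phase stands beside one of 37.3 kcal/mol in a conductor-like polarizable continuum model of acetonitrile, a shift of +2.9 kcal/mol with the change of medium. With 368 steps of this class counted, the shifts centre on a median of +3.1 kcal/mol, with eight of ten inside +1.8 kcal/mol to +3.7 kcal/mol; this step is one of the counted; it lies within that span. Turning to a further step of this class, the barrier in the gas phase plus 3.1 kcal/mol serves as the estimate of the one in the conductor-like model of acetonitrile, the margin being 1.3 kcal/mol, the span's greatest distance from the median; the margin is as wide as the shift scatters in the class and says nothing of a model's accuracy. Carried out on this step, the rule gives 34.4 kcal/mol plus 3.1 kcal/mol, that is 37.5 kcal/mol, and the calculation in the conductor-like model of acetonitrile has 37.3 kcal/mol; the gap, 0.2 kcal/mol, lies inside the margin; with nothing added the gap would be 2.9 kcal/mol.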